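I start with what is drawn. The reactant is `C/[CH:8]=[C:2](\C)C[NH:6][C:9](=O)O`. C8 is an alkene carbon that carries a methyl group and one hydrogen. C2 is the other alkene carbon. It carries a methyl group and a methylene group, and that methylene leads to N6. N6 bears one hydrogen and is bonded to C9, the carbon of the carbamic acid group.

Now the product, `C[CH:8]([C:9](=O)O)[C:2]1(C)C[NH:6]1`. C9 sits on C8 as a carboxylic acid carbon. N6 is bonded to C2, and with the methylene carbon these atoms make a ring of three. I go through the bonds one by one. N6-C9 breaks. C9-C8 forms. N6-C2 forms. C2-C8 drops to a single bond. With labels the whole change is `C/[CH:8]=[C:2](\C)C[NH:6][C:9](=O)O>>C[CH:8]([C:9](=O)O)[C:2]1(C)C[NH:6]1`.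

At the saddle point the reacting atoms N6, C9, C8 and C2 form a ring of four atoms. The saddle point and the minima on both sides of it were optimised at B3LYP-D3(BJ)/def2-SVP. The other levels are single points on those geometries.

What do I want to know? How high is the barrier at the geometry's own level? What does each of the other levels give for it? Which way does each shift go, and by how much?

I fix the convention: energies are given in electronic energy at B3LYP-D3(BJ)/def2-SVP in the gas phase, unless something else is named, and a barrier is counted from the minimum at the reactant end of the path.

I take the geometry's own level, then the same functional without its added term, then the other functional with the other basis set. For the climb, the barrier in electronic energy above the minimum at the reactant end of the path in the gas phase, always with the saddle point and the minima on both sides as optimised at B3LYP-D3(BJ)/def2-SVP, comes to 76.2 kcal/mol at B3LYP-D3(BJ)/def2-SVP, 77.7 kcal/mol at B3LYP/def2-SVP and 75.5 kcal/mol at M06-2X/def2-TZVP.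

Next the reaction energies, in the same order of levels. The calculation finds a reaction energy in electronic energy between the minima at the two ends of the path at B3LYP-D3(BJ)/def2-SVP in the gas phase that comes to 22.8 kcal/mol. The second level in my order has a reaction energy in electronic energy between the minima at the two ends of the path at B3LYP/def2-SVP//B3LYP-D3(BJ)/def2-SVP in the gas phase that comes to 24.3 kcal/mol. The third yields a reaction energy in electronic energy between the minima at the two ends of the path at M06-2X/def2-TZVP//B3LYP-D3(BJ)/def2-SVP in the gas phase that comes to 17.5 kcal/mol.

Now the shifts of the barrier against the geometry's own level. Going from B3LYP-D3(BJ)/def2-SVP to B3LYP/def2-SVP//B3LYP-D3(BJ)/def2-SVP, in electronic energy in the gas phase, raises the barrier, counted from the minimum at the reactant end of the path, by 1.4 kcal/mol. Going from B3LYP-D3(BJ)/def2-SVP to M06-2X/def2-TZVP//B3LYP-D3(BJ)/def2-SVP, in electronic energy in the gas phase, moves the barrier, counted from the minimum at the reactant end of the path, by 0.7 kcal/mol, which counts as about the same.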